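What could the forecaster see? It saw the structures and was told which bonds change, and it saw no number of the calculation. The reaction as drawn is `C(C[N:6]1[C@H](c2ccco2)[C@@H](C)/C(C[C@H]1c1ccco1)=N/N)C[CH2:5][Br:2]>>[C@@H]1(c2ccco2)[C@@H](C)/C(C[C@@H](c2occc2)[N+:6]21[CH2:5]CCC2)=N/N.[Br-:2]`

In kind, the step is a cyclisation in which an amine expels bromide from its own chain.

What do the drawings show? The reactant holds a six-membered ring that bears two furyl groups, a methyl group and a hydrazone group. The product holds a second ring, this one five-membered. N6-C5 forms and C5-Br2 breaks. The product side carries a formal positive charge on N6 and a bromide anion.

What barrier did the structures suggest? The forecaster reasoned that a cation and an anion must separate here. It reasoned that this separation should raise the barrier. Only the attraction within the ion pair should help. A five-membered ring closure should add little through the free energy correction. The tether should bend the approach at C5 away from the ideal backside line. The furyl-bearing carbons beside N6 should hinder its attack. Bromide should be a good leaving group, and the alkyl-substituted amine should be a better donor than ammonia. From this balance the forecaster inferred its figure for the barrier.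

What lengths did the same reading suggest? Charge separation should demand considerable stretching before the ionic attraction pays off, so the forecaster expected C5-Br2 to be greatly elongated at the saddle point. It thought N6-C5 should be fairly advanced there. The ring constraint should keep that bond longer than a normal ammonium bond.

What is the barrier? Gas-phase free energy (low modes after Grimme, 298 K, 1 atm) is meant, measured from the minimum at the start of the path, except where stated. The coordinates and energies were computed with OrbMol v2, which is a neural network potential. The ring closure has a barrier that comes to 26.6 kcal/mol, and the blind guess of 30.0 kcal/mol for the barrier lay 3.4 kcal/mol too high. One starting conformer lies behind the barrier.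

How do the two sides compare? The step comes with a reaction energy of 5.9 kcal/mol between the minima at either end, where the products stay together as an ion pair.

What does the forming bond look like? The Wiberg bond orders stem from GFN2-xTB. The optimised transition state has N6-C5 measuring 2.02 Å at the saddle. The forecast of 2.05 Å for N6-C5 ended up 0.03 Å too long. The forming bond shows a bond order of 0.35 for N6-C5. Beside that stands an N6-C5 distance of 1.52 Å at the path's end.

And the breaking bond? The calculation assigns it a bond order of 0.53 for C5-Br2 at the transition state. Its lengths are a C5-Br2 distance of 1.95 Å at the path's reactant end and a C5-Br2 distance of 2.53 Å at the saddle point. The guess of 2.60 Å for C5-Br2 came out 0.07 Å too long. The potential stands in for ωB97M-V/def2-TZVPD. The uphill reaction energy belongs to the gas phase. A polar solvent stabilises the ammonium and bromide ions, and there such a ring closure runs downhill.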